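`O=[C:7]1[CH2:3][C:6](Oc2ccccc2)=[CH:1][CH2:8][O:2]1`

How high is the barrier when this ring loses carbon dioxide, and what should I allow for on the next step of its kind?

Begin with the groups, as the drawing has them: a phenoxy group sits on C6, a carbonyl oxygen sits on C7, and the methylene C3 stands between those two carbons: `O=[C:7]1[CH2:3][C:6](Oc2ccccc2)=[CH:1][CH2:8][O:2]1>>O=[C:7]=[O:2].c1ccc(O[C:6](=[CH2:3])[CH:1]=[CH2:8])cc1`. As drawn, from left to right, this step is a retro-hetero-Diels-Alder loss of carbon dioxide from a 3,6-dihydro-2-pyranone to a diene.

Now take the left-hand molecule atom by atom. It holds a ring of six atoms, five carbons and one oxygen. Going round from the carbonyl carbon C7, the ring runs through the methylene C3 to C6, across the double bond to C1, which bears one hydrogen, on to the methylene C8, and through the ring oxygen O2 back to C7. The ester group of the ring consists of C7, its carbonyl oxygen and O2. The phenoxy oxygen links C6 to an unsubstituted benzene ring, and the bonds of that benzene ring stay as drawn.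

Two bonds break. C3-C7 breaks between the ester carbon and one methylene, and C8-O2 breaks between the ring oxygen and the other methylene. These two ring bonds lie on either side of the atoms C7 and O2, so those atoms leave the ring as one unit, still carrying the carbonyl oxygen on C7. O2-C7 rises to a double bond, and the unit is carbon dioxide. The four remaining ring carbons open into a chain: C3-C6 rises to a double bond, C1-C8 rises to a double bond, and C6-C1 drops to a single bond. In the diene, C3 and C8 are methylene ends, C6 bears the phenoxy group, and C1 bears its one hydrogen.

Geometries from B3LYP-D3(BJ)/def2-SVP; on them electronic energies in the gas phase, barriers from the reactant at its lowest located minimum. 31.9 kcal/mol at B3LYP-D3(BJ)/def2-SVP, 29.6 kcal/mol at B3LYP-D3(BJ)/def2-TZVP: this step's barrier moves by -2.3 kcal/mol between the two. The 476 steps of its class computed alike show -2.9 kcal/mol in the median for that change, eight of ten between -3.5 kcal/mol and -2.3 kcal/mol: this step lies at the upper edge of that span. A next step of this class computed alike: its barrier at B3LYP-D3(BJ)/def2-SVP plus the class's median, give or take 0.6 kcal/mol, is what to expect at B3LYP-D3(BJ)/def2-TZVP: it held in eight of ten or more of these steps. On this step itself 31.9 kcal/mol with the median added gives 29.0 kcal/mol, 0.6 kcal/mol from the 29.6 kcal/mol at B3LYP-D3(BJ)/def2-TZVP: within that allowance.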